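The ring in which the bonds change at the saddle point of `CC(=O)[C:4]#[N+:7][N-:3]C.CO/[CH:2]=[CH:6]/C>>CO[C@H:2]1[C:4](C(C)=O)=[N:7][N:3](C)[C@@H:6]1C` has five atoms: C4, N7, N3, C6 and C2. As drawn, from left to right, this step is a 1,3-dipolar cycloaddition of a nitrile imine to an alkene. On the left, `C[N-:3][N+:7]#[C:4]C(C)=O` carries an acetyl group on C4 and a methyl group on N3. Its partner, `C/[CH:6]=[CH:2]/OC`, carries a methoxy group on C2 and a methyl group on C6. Two bonds form in the reaction as drawn: C4-C2 and N3-C6. C2-C6 drops to a single bond, and C4-N7, drawn as a triple bond in the reactant, is drawn as a double bond in the product. The product, `CO[C@H]1C(C(C)=O)=NN(C)[C@@H]1C`, holds a five-membered ring.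

The saddle point and the minima on both sides were optimised at B3LYP-D3(BJ)/def2-SVP. Every other level in this discussion is a single point on those structures, and the discussion stays with this one saddle point. Two questions are open. How high is the barrier for this step, and what is its reaction energy? And how far do these two numbers differ from one level to the next?

What follows is electronic energy at B3LYP-D3(BJ)/def2-SVP in the gas phase, with each barrier counted from the separated molecules, wherever nothing else is named. The answers begin with the level of the optimisation. The calculation gives a 6.0 kcal/mol barrier in electronic energy above the separated molecules at B3LYP-D3(BJ)/def2-SVP in the gas phase. For the whole step there is a reaction energy of -65.0 kcal/mol in electronic energy between the separate, relaxed molecules of the two sides at B3LYP-D3(BJ)/def2-SVP in the gas phase.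

The next comparison changes the basis set alone. This change returns a 5.3 kcal/mol barrier in electronic energy above the separated molecules at B3LYP-D3(BJ)/6-31G(d)//B3LYP-D3(BJ)/def2-SVP in the gas phase. The whole step then comes to a reaction energy of -65.0 kcal/mol in electronic energy between the separate, relaxed molecules of the two sides at B3LYP-D3(BJ)/6-31G(d)//B3LYP-D3(BJ)/def2-SVP in the gas phase. Set against B3LYP-D3(BJ)/def2-SVP, B3LYP-D3(BJ)/6-31G(d)//B3LYP-D3(BJ)/def2-SVP moves the barrier, counted from the separated molecules, by 0.7 kcal/mol: the two values count as about the same; both barriers are in electronic energy in the gas phase.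

Now the basis set of the optimisation stays in place and a different functional enters. This single point yields a 9.5 kcal/mol barrier in electronic energy above the separated molecules at ωB97X-D/def2-SVP//B3LYP-D3(BJ)/def2-SVP in the gas phase. Its counterpart for the whole step is a reaction energy of -73.1 kcal/mol in electronic energy between the separate, relaxed molecules of the two sides at ωB97X-D/def2-SVP//B3LYP-D3(BJ)/def2-SVP in the gas phase. Set against B3LYP-D3(BJ)/def2-SVP, ωB97X-D/def2-SVP//B3LYP-D3(BJ)/def2-SVP raises the barrier, counted from the separated molecules, by 3.5 kcal/mol; both barriers are in electronic energy in the gas phase.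

The remaining case differs from the level of the optimisation in both functional and basis set. This pairing yields a 14.1 kcal/mol barrier in electronic energy above the separated molecules at M06-2X/def2-TZVP//B3LYP-D3(BJ)/def2-SVP in the gas phase. For the whole step it gives a reaction energy of -64.0 kcal/mol in electronic energy between the separate, relaxed molecules of the two sides at M06-2X/def2-TZVP//B3LYP-D3(BJ)/def2-SVP in the gas phase. Set against B3LYP-D3(BJ)/def2-SVP, M06-2X/def2-TZVP//B3LYP-D3(BJ)/def2-SVP raises the barrier, counted from the separated molecules, by 8.1 kcal/mol; both barriers are in electronic energy in the gas phase.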